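Let us start with what the drawing shows. In `C/[C:8](O)=[C:9](/O)N[CH:2]=[O:7]` the carbon-carbon double bond joins C8 and C9. C8 carries a methyl group and a hydroxyl group. C9 carries a hydroxyl group and the nitrogen, and that same nitrogen is bonded to C2, the formyl carbon, which is double-bonded to O7. In the product `C[C:8]1(O)[O:7][CH:2]2N[C:9]21O` we see what has to happen. C9-C2 forms, and with the nitrogen that already bridges these two carbons a three-membered ring appears. C8-O7 forms, and a four-membered ring of C8, O7, C2 and C9 is there, sharing the C9-C2 edge with the small one. C9-C8 drops to a single bond, and C2-O7 drops to a single bond as well. The reacting atoms at the transition state make a ring of four atoms.

What would one expect from the drawings alone? The forecaster reasoned that two small fused rings should place the product high in energy, so the transition state should be late. The forecaster pictured C9 as the nucleophilic carbon and C2 as the electrophilic one, so it expected C9-C2 to change before C8-O7. It reasoned that C8 would then take on cationic character beside its hydroxyl and methyl groups, and that O7 would swing over to close on it. The path would thus run in two stages through a single transition state. The barrier was expected to be pushed up by a forbidden four-centre closure, by the loss of amide conjugation and by the fused skeleton.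

Now we walk the path. Two conventions before any number goes on the board: energies are given in electronic energy at B3LYP-D3(BJ)/def2-SVP in the gas phase, unless something else is named, and a barrier is counted from the minimum at the reactant end of the path. Also, the bond orders are of Wiberg's kind, in the IAO basis and the charges are IAO charges.

We look at the two carbons on either side of the nitrogen, and at O7 across from C8, near the start of the stretch: 4% into the stretch of the path in which the bonds change, the electronic energy at B3LYP-D3(BJ)/def2-SVP in the gas phase stands at 46.4 kcal/mol above the minimum at the reactant end of the path; C9-C2 is 2.07 Å long (bond order 0.09), C8-O7 is 2.61 Å long (0.02).

Next we go to the top and ask where the same two contacts stand there. At the summit, 52% into that stretch the energy stands at 81.2 kcal/mol; C9-C2 is 1.62 Å long (bond order 0.65), C8-O7 is 2.24 Å long (0.19). The transition state lies at 52% of the stretch of the path in which the bonds change. On the position of the saddle point, the blind forecast that the transition state would be late does not hold: judged by how far the bond changes have come, the transition state is central.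

How are the two new bonds related at that point? In the optimised saddle point, at the transition state, C9-C2 is further along than C8-O7. Along the path, C9-C2 reaches half of its change at 44% of the stretch of the path in which the bonds change, while C8-O7 reaches half of its change at 66% of that stretch. As to the sequence, the blind forecast that C9-C2 would change before C8-O7 along the path has the numbers leaning in its favour: they put C9-C2 ahead, though not by enough on every measure for a firm call. The forecast that the path would run in two stages does not hold: the path has a single stage.

That leaves the height of the climb. The path itself gives a barrier of 81.2 kcal/mol in electronic energy above the minimum at the reactant end of the path at B3LYP-D3(BJ)/def2-SVP in the gas phase. A single-point energy on the same geometries yields a barrier of 77.1 kcal/mol in electronic energy above the minimum at the reactant end of the path at ωB97M-V/def2-TZVP//B3LYP-D3(BJ)/def2-SVP in the gas phase. For the height, the blind forecast of 55.0 kcal/mol for the barrier in electronic energy above the minimum at the reactant end of the path at B3LYP-D3(BJ)/def2-SVP in the gas phase was 26.2 kcal/mol too low.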